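The phenoxy member: `c1ccc(O[C@@H:1]([CH2:6][CH:5]=[CH2:8])[CH:7]=[CH2:4])cc1>>c1ccc(O/[CH:1]=[CH:7]\[CH2:4][CH2:8][CH:5]=[CH2:6])cc1`

The 3-furyl member: `c1cc([C@H:1]([CH2:6][CH:5]=[CH2:8])[CH:7]=[CH2:4])co1>>c1cc(/[CH:1]=[CH:7]\[CH2:4][CH2:8][CH:5]=[CH2:6])co1`

The two reactions shown share their class: either one, taken from left to right as drawn, is a Cope rearrangement.

Both reactions are built on the same six-carbon chain. On the left-hand side it runs C4, C7, C1, C6, C5, C8, with a double bond at each end, and C1 also carries one hydrogen and the varied group. On the right-hand side of each reaction stands an open chain running C1, C7, C4, C8, C5, C6, with the varied group on C1 at one end and a methylene end at C6. The right-hand side has a new single bond, C8-C4, and C6-C1 is gone. C7-C4 drops to a single bond and C8-C5 drops to a single bond, while C1-C7 rises to a double bond and C5-C6 rises to a double bond. The one change from member to member is the group on C1: the phenoxy member has a benzene ring joined through an oxygen atom, and the 3-furyl member has a five-membered oxygen ring joined through one of its carbons. On the left-hand side that group sits on an atom whose bonds change, at one end of the C6-C1 bond that is lost. On the right-hand side it sits on that same atom, C1, at one end of the new C1-C7 double bond.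

Gas phase and electronic energy are common to the four reaction energies; for both members the reaction energy is taken between the reactant and the product, each at its lowest located minimum, right-hand side less left-hand side; lower means further towards the negative; at 1.0 kcal/mol or less apart, two reaction energies are too close to call; the same structures, those optimised at B3LYP-D3(BJ)/def2-SVP, are used at both levels.

The phenoxy member's reaction energy at B3LYP-D3(BJ)/def2-SVP amounts to -3.9 kcal/mol, the 3-furyl member's to -5.3 kcal/mol; the 3-furyl member's reaction energy is the lower of the two, by 1.4 kcal/mol.

For the reaction energy at B3LYP-D3(BJ)/def2-TZVP the calculation returns -2.9 kcal/mol for the phenoxy member and -4.4 kcal/mol for the 3-furyl member, so that the 3-furyl member lies 1.5 kcal/mol lower.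

Run the 3-furyl member's reaction forwards and the phenoxy member's backwards, on paper: the energy of that exchange is the 3-furyl member's reaction energy less the phenoxy member's.

The step from B3LYP-D3(BJ)/def2-SVP to B3LYP-D3(BJ)/def2-TZVP changes the reaction energy of the phenoxy member by +1.0 kcal/mol and that of the 3-furyl member by +0.9 kcal/mol: the difference goes from -1.4 kcal/mol to -1.5 kcal/mol, a change of 0.1 kcal/mol.

Within the class (249 counted pairs from 192 reactions), the median shift of a reaction energy is 0.5 kcal/mol in size, the median change of a difference 0.5 kcal/mol; eight in ten differences change by 0.9 kcal/mol or less; of 184 pairs with a lower member at B3LYP-D3(BJ)/def2-SVP, that member is still the lower at B3LYP-D3(BJ)/def2-TZVP in 166, the other one in none, and the call is too close in 18; this pair is part of that count.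

In the case of one more pair from this class, take the difference at B3LYP-D3(BJ)/def2-TZVP to be its value at B3LYP-D3(BJ)/def2-SVP: within 0.9 kcal/mol of that value eight times out of ten; of the 184 ranked pairs the ranking survives in 166; in this class one reaction energy alone shifts no more than a difference changes: 0.5 kcal/mol against 0.5 kcal/mol in the median; the counts compare one setting with the other and give no verdict on either level.

This pair's own difference changes by 0.1 kcal/mol between the two settings, within the rule's 0.9 kcal/mol; the 3-furyl member stays the lower member, at B3LYP-D3(BJ)/def2-SVP and at B3LYP-D3(BJ)/def2-TZVP.

How often such an estimate holds was counted on some computed cases of the class; for further cases it may hold less often.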